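`C1CC[C:2]([C:7](C2CC2)=[O:9])=[C:4]([CH3:1])C1`

What is the barrier of the step below, and which number is meant when that barrier is quoted? The ketone carbon C7 carries O9 and a cyclopropyl group, and it is bonded to the ring carbon C2. C2 is double-bonded to the ring carbon C4, and C4 carries the methyl carbon C1, with H1 among its hydrogens. The reaction as drawn is `C1CC[C:2]([C:7](C2CC2)=[O:9])=[C:4]([CH3:1])C1>>C1CC/[C:2](=[C:7](\C2CC2)[OH:9])[C:4](=[CH2:1])C1`.

As drawn, from left to right, this step is a [1,5] sigmatropic shift of hydrogen from a methyl group, cis to the carbonyl group, to the oxygen of an enone or enal, giving a dienol.

H1-O9 forms and H1-C1 breaks. In the drawn structures C1-C4 and C2-C7 each rise to a double bond, while C4-C2 and C7-O9 each drop to a single bond.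

The forecaster reasoned that the shift would be hard because the hydrogen would have to bridge two atoms held apart with no acid or base to relay it. The forecaster expected the enone to need an s-cis arrangement, and it thought the cyclopropyl group on C7 would make that arrangement costly. The forecaster thought that the cyclopropyl group and the tetrasubstituted alkene would ease the oxygen's acceptance of the hydrogen. The forecaster reasoned that the enol would lie uphill of the ketone because C7-O9 and H1-C1 would be given up for C2-C7 and H1-O9. It expected conjugation in the new dienol to recover part of that cost, and it thought the exocyclic methylene on C4 would be less stable than the original ring alkene.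

Turning to numbers, the level is ωB97M-V/def2-TZVP//B3LYP-D3(BJ)/def2-SVP in the gas phase, the energies are given in electronic energy and a barrier is counted from the reactant at its lowest located minimum, unless something else is named. The calculation arrives at a 33.3 kcal/mol barrier at ωB97M-V/def2-TZVP//B3LYP-D3(BJ)/def2-SVP in the gas phase, in electronic energy, above the reactant at its lowest located minimum. The blind forecast of 38.0 kcal/mol for the barrier in electronic energy above the reactant at its lowest located minimum at ωB97M-V/def2-TZVP//B3LYP-D3(BJ)/def2-SVP in the gas phase turned out 4.7 kcal/mol too high.

The bare electronic energy is the first kind of energy to go beyond. Zero-point energy is the energy of vibration that a molecule retains even in its lowest vibrational state. With this term the climb comes out as a 30.5 kcal/mol barrier at ωB97M-V/def2-TZVP//B3LYP-D3(BJ)/def2-SVP in the gas phase, in electronic energy with zero-point energy, above the reactant at its lowest located minimum. Enthalpy brings a 29.9 kcal/mol barrier at ωB97M-V/def2-TZVP//B3LYP-D3(BJ)/def2-SVP in the gas phase, in enthalpy, above the reactant at its lowest located minimum. Free energy comes next, with a 31.4 kcal/mol barrier at ωB97M-V/def2-TZVP//B3LYP-D3(BJ)/def2-SVP in the gas phase, in free energy (harmonic, 1 atm), above the reactant at its lowest located minimum. The treatment of the low modes brings a 31.2 kcal/mol barrier at ωB97M-V/def2-TZVP//B3LYP-D3(BJ)/def2-SVP in the gas phase, in free energy (low modes after Grimme, 1 atm), above the reactant at its lowest located minimum. With the standard state changed, the harmonic route stands at a 31.4 kcal/mol barrier at ωB97M-V/def2-TZVP//B3LYP-D3(BJ)/def2-SVP in the gas phase, in free energy (harmonic, 1 M), above the reactant at its lowest located minimum, and the low-mode route stands at a 31.2 kcal/mol barrier at ωB97M-V/def2-TZVP//B3LYP-D3(BJ)/def2-SVP in the gas phase, in free energy (low modes after Grimme, 1 M), above the reactant at its lowest located minimum.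

From where is the barrier counted? The path's own starting point carries a 33.3 kcal/mol barrier at ωB97M-V/def2-TZVP//B3LYP-D3(BJ)/def2-SVP in the gas phase, in electronic energy, above the minimum at the reactant end of the path.

The step leads to the dienol. The path has a reaction energy of 12.7 kcal/mol at ωB97M-V/def2-TZVP//B3LYP-D3(BJ)/def2-SVP in the gas phase, in electronic energy, between the minima at the two ends of the path. The two species have a reaction energy of 12.7 kcal/mol at ωB97M-V/def2-TZVP//B3LYP-D3(BJ)/def2-SVP in the gas phase, in electronic energy, between the reactant and the product, each at its lowest located minimum. The path also carries a reaction energy of 13.1 kcal/mol at B3LYP-D3(BJ)/def2-SVP in the gas phase, in electronic energy, between the minima at the two ends of the path. The blind forecast of 12.0 kcal/mol for the reaction energy in electronic energy between the reactant and the product, each at its lowest located minimum at ωB97M-V/def2-TZVP//B3LYP-D3(BJ)/def2-SVP in the gas phase turned out 0.7 kcal/mol too low, which counts as a hit.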